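`C[N:5]=[N+:4]=[N-:8].NC(=O)[CH:2]=[CH2:1]>>C[N:5]1[N:4]=[N:8][C@H:2](C(N)=O)[CH2:1]1`

`Clc1cccc([N:5]=[N+:4]=[N-:8])c1.NC(=O)[CH:2]=[CH2:1]>>NC(=O)[C@@H:2]1[N:8]=[N:4][N:5](c2cccc(Cl)c2)[CH2:1]1`

The two reactions drawn here belong to one class: read from left to right, each is a 1,3-dipolar cycloaddition of an azide to an alkene.

The methyl member and the 3-chlorophenyl member share one alkene partner, acrylamide, whose double bond joins the terminal methylene carbon C1 to C2, and C2 carries the amide group. Each member also has an azide chain of three nitrogen atoms in a row, N5, N4 and N8: N5 carries the substituent, N4 in the middle has a formal positive charge, and the terminal N8 has a formal negative charge. In both reactions two bonds form, N5-C1 and N8-C2, and they join the ends of the azide chain to the two alkene carbons. As drawn, C1-C2 drops to a single bond and N5-N4 drops to a single bond; no pair of atoms comes apart. The one group that is changed is the substituent on N5: a methyl group in the methyl member, a 3-chlorophenyl group in the 3-chlorophenyl member. This group sits directly on N5, an atom that gains a bond. Within the 3-chlorophenyl group, a ring carbon is bonded to N5, and one ring atom lies between that carbon and the carbon bearing the chlorine. Each product is a neutral ring of five atoms, N5, N4, N8, C2 and C1, drawn with a double bond between N4 and N8. N5 keeps its substituent in the ring, C1 is a methylene group, and C2 is a stereocentre bearing the amide group.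

Each structure is the one optimised at B3LYP-D3(BJ)/def2-SVP, whatever the level of its energy; two barriers that lie 1.0 kcal/mol or less apart count as too close to call; both members' barriers are counted from the separated molecules; every barrier below is an electronic energy in the gas phase. The methyl member comes to a barrier of 9.0 kcal/mol at B3LYP-D3(BJ)/def2-SVP, the 3-chlorophenyl member to one of 10.1 kcal/mol; the gap is 1.1 kcal/mol, and the lower barrier is the methyl member's. The methyl member's barrier stands at 14.2 kcal/mol and the 3-chlorophenyl member's at 16.1 kcal/mol at ωB97M-V/def2-TZVP: the two lie 1.9 kcal/mol apart, and the methyl member has the lower barrier. The change from B3LYP-D3(BJ)/def2-SVP to ωB97M-V/def2-TZVP moves the methyl member's barrier by +5.2 kcal/mol and the 3-chlorophenyl member's by +6.0 kcal/mol: the gap (the 3-chlorophenyl member's barrier less the methyl member's) goes from +1.1 kcal/mol to +1.9 kcal/mol and so moves by 0.8 kcal/mol. Over 490 counted pairs, made of 505 reactions of this class, 6.2 kcal/mol is the median size of a barrier's move and 0.4 kcal/mol that of a gap's; eight of ten gaps move by 0.8 kcal/mol or less; counted over the 278 pairs whose gap is called at B3LYP-D3(BJ)/def2-SVP: the same order at ωB97M-V/def2-TZVP in 240, the other order in none, too close to call in 38; this pair is one of those counted. Where a further pair of the class comes in, what the gap is at B3LYP-D3(BJ)/def2-SVP serves as the estimate at ωB97M-V/def2-TZVP, and eight of ten stay within 0.8 kcal/mol of that; the barriers themselves move at least twice as far: 6.2 kcal/mol in the median against 0.4 kcal/mol; how true either level is lies outside these numbers. The gap of this pair moves by 0.8 kcal/mol, which lies within the 0.8 kcal/mol that covers eight cases of ten; the pair's order holds: the methyl member has the lower barrier at B3LYP-D3(BJ)/def2-SVP and at ωB97M-V/def2-TZVP.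

How often such an estimate holds was counted on some computed cases of the class; for further cases it may hold less often.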